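What can be read off the drawings before any number is asked for? In `[H]/N=[CH:9]\C` the carbon C9 carries a methyl group, the hydrogen H9 and a double bond to a nitrogen that bears a hydrogen of its own. In `N/[CH:5]=[N:2]\O` the carbon C5 carries an amino group and one hydrogen, and its doubly bonded neighbour N2 carries a hydroxyl group. The product is `[H]/N=[C:9](\C)[C@H:5](N)[NH:2]O`. To get there, C9-C5 forms, H9-N2 forms and C9-H9 breaks, while C5-N2 drops to a single bond. The four reacting atoms C9, H9, N2 and C5 make up a ring of four atoms at the transition state.

What would one say from the structures alone? The forecaster reasoned that H9 on an imine carbon is neither acidic nor hydridic, so that it would have to move within a tight four-membered arrangement. The forecaster thought the amino group would make N2 a fair taker of H9 and would make C5 a poorer partner for carbon. The forecaster concluded that the barrier should be the usual one for a four-centre hydrogen shift tied to carbon-carbon bond making. On timing, the forecaster argued that two trigonal carbons could begin to bond at long range, whereas the hydrogen transfer would need a short and aligned geometry. C9-C5 was therefore expected to change before H9-N2. The forecaster inferred that the heavy-atom skeleton would already look like the adduct at the top, so the transition state should be late. No charge-separated intermediate was expected, and the path should run in one stage.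

Two conventions must be fixed before anything is quoted. For the energies, the level is B3LYP-D3(BJ)/def2-SVP in the gas phase and the energies are given in electronic energy, unless something else is named; a barrier is counted from the complex of the two partners. For the bonds, the bond orders are of Wiberg's kind, in the IAO basis.

Where does the hydrogen stand on the way up, and how close are the two carbons there? In the calculation, at 25% of the stretch of the path in which the bonds change the electronic energy at B3LYP-D3(BJ)/def2-SVP in the gas phase is 67.9 kcal/mol above the complex of the two partners, with C9-C5 at 2.73 Å (bond order 0.08), H9-N2 at 1.04 Å (0.78), C9-H9 at 2.34 Å (0.08). Where is the top? The transition state lies at 30% of the stretch of the path in which the bonds change. How high is it? The path's own summit is a barrier of 68.3 kcal/mol in electronic energy above the complex of the two partners at B3LYP-D3(BJ)/def2-SVP in the gas phase. A second functional on the same geometry gives a barrier of 70.1 kcal/mol in electronic energy above the complex of the two partners at ωB97M-V/def2-TZVP//B3LYP-D3(BJ)/def2-SVP in the gas phase. On the height, the blind forecast of 42.0 kcal/mol for the barrier in electronic energy above the complex of the two partners at B3LYP-D3(BJ)/def2-SVP in the gas phase came out 26.3 kcal/mol too low.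

What is there to look at beyond the top? The distance between the two carbons is the thing to watch, and at 50% of the stretch of the path in which the bonds change the electronic energy at B3LYP-D3(BJ)/def2-SVP in the gas phase is 65.0 kcal/mol above the complex of the two partners, with C9-C5 at 2.49 Å (bond order 0.35), H9-N2 at 1.02 Å (0.87), C9-H9 at 2.74 Å (0.01). With C9-C5 still this long, the guess that the heavy-atom skeleton would already look like the adduct at the top does not hold.

Do the bonds change as one or in sequence? For the two bonds to the hydrogen, along the path C9-H9 and H9-N2 change together. Turning to the sequence: the blind forecast that C9-C5 would change before H9-N2 along the path does not hold: along the path H9-N2 changes before C9-C5. Is there any break in the path? The forecast that the path would run in one stage holds: the path has a single stage. As to the position of the top, the forecast that the transition state would be late holds: judged by how far the bond changes have come, the transition state is late.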